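`C/[N:9]=[C:1](CC#N)/[CH:2]=[C:7](/C)[O:8][C:3](C)=O`

Read as drawn, the reactant carries an acetyl group on O8, and C3 is the carbonyl carbon of that acetyl group. O8 sits on C7, which also bears a methyl group. C7 is doubly bonded to C2, C2 is singly bonded to C1, and C1 carries a cyanomethyl group and a double bond to N9. N9 bears a methyl group. The step as drawn is `C/[N:9]=[C:1](CC#N)/[CH:2]=[C:7](/C)[O:8][C:3](C)=O>>C[N:9](/[C:1](CC#N)=[CH:2]\[C:7](C)=[O:8])[C:3](C)=O`. One bond forms, N9-C3, and one breaks, O8-C3. C1-C2 rises to a double bond and C7-O8 rises to a double bond; N9-C1 drops to a single bond and C2-C7 drops to a single bond. The step drawn here, read from left to right, is a 1,5-shift of an acyl group from oxygen to nitrogen.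

The forecaster reasoned that the imine nitrogen N9 would be a reasonable nucleophile for the ester carbonyl carbon C3. The forecaster expected N9-C3 to change ahead of O8-C3, with the carbon-oxygen bond lengthening only once the new bond was substantially formed. The forecaster pictured two stages through one saddle point, and it expected a tetrahedral-like region at C3 without a true minimum. The forecaster judged that the saddle point would sit centrally, since the leading bond would be largely made and the trailing one barely broken. The forecaster guessed a value for the barrier from an intramolecular shift with a moderately nucleophilic imine nitrogen.

Turning to the calculation, unless something else is named, an energy here is an electronic energy at B3LYP-D3(BJ)/def2-SVP in the gas phase, and a barrier is counted from the minimum at the reactant end of the path. For the bonds, charges are IAO charges and bond orders are Wiberg bond orders in the IAO basis. The atom to watch is C3, with its two partners N9 and O8. At 1% of the stretch of the path in which the bonds change the electronic energy at B3LYP-D3(BJ)/def2-SVP in the gas phase is 0.9 kcal/mol above the minimum at the reactant end of the path, with N9-C3 at 2.35 Å (bond order 0.11), O8-C3 at 1.42 Å (0.89).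

Where along this stretch does the transition state lie? The transition state lies at 32% of the stretch of the path in which the bonds change. The blind forecast that the transition state would be central does not hold: judged by how far the bond changes have come, the transition state is early. The climb to it comes out as a 3.7 kcal/mol barrier in electronic energy above the minimum at the reactant end of the path at B3LYP-D3(BJ)/def2-SVP in the gas phase. Beside that value stands a 5.3 kcal/mol barrier in electronic energy above the minimum at the reactant end of the path at ωB97M-V/def2-TZVP//B3LYP-D3(BJ)/def2-SVP in the gas phase. The blind forecast of 22.0 kcal/mol for the barrier in electronic energy above the minimum at the reactant end of the path at B3LYP-D3(BJ)/def2-SVP in the gas phase lies 18.3 kcal/mol over the calculated value.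

Do N9-C3 and O8-C3 change together or one after the other? The blind forecast that N9-C3 would change before O8-C3 along the path stays open: the calculation does not settle it. As for the form of the path, the forecast that the path would run in two stages does not hold: the path has a single stage.

Further along the path, N9, C3 and O8 remain the atoms to read. At 75% of the stretch of the path in which the bonds change the electronic energy at B3LYP-D3(BJ)/def2-SVP in the gas phase is 8.6 kcal/mol below the minimum at the reactant end of the path, with N9-C3 at 1.47 Å (bond order 0.92), O8-C3 at 2.31 Å (0.09). The point at 75% of that stretch is not the path's end: its energy stands 5.3 kcal/mol above the minimum at the product end of the path. The step has a reaction energy in electronic energy between the minima at the two ends of the path at B3LYP-D3(BJ)/def2-SVP in the gas phase that comes to -13.9 kcal/mol.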